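Student: From the same cyanofuran, which bonds change in each of the two rearrangements, and how high does each barrier come out?

Look at the drawn reactant before anything else, `N#Cc1ccoc1`. It is a five-membered ring with one oxygen and four carbons, and a cyano group hangs on one ring carbon. With the labels of channel 2 it reads `c1c[c:3]([C:5]#[N:4])co1`: C3 is the ring carbon that bears the cyano group, C5 is the cyano carbon bonded to C3, and N4 is the nitrogen at the outer end. With the labels of channel 1 the same molecule reads `N#Cc1co[cH:6][cH:8]1`: C6 is a ring carbon next to the ring oxygen, it bears H6, and its ring neighbour C8 bears a hydrogen of its own and is bonded to the carbon that bears the cyano group.

Now the fork. In channel 2, `c1c[c:3]([C:5]#[N:4])co1>>c1c[c:3]([N+:4]#[C-:5])co1`, C5-C3 breaks and N4-C3 forms, and the product `[C-]#[N+]c1ccoc1` is drawn with an isocyano group on the unchanged ring. In channel 1, `N#Cc1co[cH:6][cH:8]1>>N#CC1=C[O+]=[C-:6][CH2:8]1`, C6-H6 breaks and C8-H6 forms. The product `N#CC1=C[O+]=[C-:6][CH2:8]1` is drawn with two hydrogens on C8, a formal negative charge on C6 and a formal positive charge on the oxygen beside it. The reacting atoms of channel 1 form a ring of three atoms at the transition state.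

What would one say from the drawings alone? The forecaster reasoned that the hydrogen shift would leave a divalent carbon beside the oxygen and would cost the ring its special stabilisation. It expected a bridged three-centre saddle point lying high above the ring, and it thought the cyano group would do nothing to help. For the cyano shift the forecaster pictured a triangular arrangement in which the ring would stay untouched and the cyano fragment would keep its triple bond. The forecaster judged that only the partial loss of one sigma bond would have to be paid there, along with the preference for carbon as the point of attachment. The forecaster expected that channel 2 would have the clearly lower barrier.

A word on conventions: unless something else is named, an energy here is an electronic energy at ωB97X-D3/def2-TZVP in the gas phase, and a barrier is counted from the reactant as the data set optimised it. The energies at ωB97X-D3/def2-TZVP are those of the data set of Grambow, Pattanaik and Green; the set checked for each saddle point that the motion of the imaginary mode fits the bonds that change and reports no path followed down from any of them; bond orders, charges and any energy named at B3LYP-D3(BJ)/def2-SVP are ours, on the data set's geometries. On the ranking, the blind forecast that channel 2 would have the lower barrier holds: the barrier in electronic energy at ωB97X-D3/def2-TZVP in the gas phase (above the reactant as the data set optimised it) on channel 2, 61.5 kcal/mol, is lower than that on channel 1, 70.9 kcal/mol. Channel 2 has the lower barrier of the two channels told here. The difference is stated directly: the barrier in electronic energy at ωB97X-D3/def2-TZVP in the gas phase (above the reactant as the data set optimised it) of channel 2 lies 9.4 kcal/mol below that of channel 1. As for its size, the blind forecast of 14.0 kcal/mol for the gap by which channel 2 would lie below the other, both barriers taken in electronic energy at ωB97X-D3/def2-TZVP in the gas phase (above the reactant as the data set optimised it), came out 4.6 kcal/mol too large.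

Next, what the two product sides come to: the reaction energy in electronic energy at ωB97X-D3/def2-TZVP in the gas phase (between the two sides as the data set optimised them) on channel 2, 22.9 kcal/mol, is lower than that on channel 1, 59.3 kcal/mol.

Last, what the two saddle points look like. For this you need to know that the charges are IAO charges and the bond orders are of Wiberg's kind, in the IAO basis, at B3LYP-D3(BJ)/def2-SVP on the data set's geometries. In the cyano shift, N4-C3 has made 36% of its change in bond order at the transition state of channel 2, and C5-C3 has made 31% of its change in bond order. The transition state of channel 2 is early. In the hydrogen shift, C8-H6 has made 53% of its change in bond order at the transition state of channel 1, and C6-H6 has made 57% of its change in bond order. The transition state of channel 1 is central.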